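Which bonds change in the step `C[N+:1](C)([CH2-:7])[CH2:9][CH2:6]CC#N>>C[N:1](C)[CH3:7].N#CC[CH:6]=[CH2:9]`, and how does this step stand in its class?

In the reactant `[CH2-:7][N+:1](C)(C)[CH2:9][CH2:6]CC#N`, N1 carries a formal positive charge and four carbon substituents: two methyl groups, the methylene carbon C7 with a formal negative charge, and the methylene carbon C9. C9 is bonded to C6, which bears H6, a second hydrogen and a cyanomethyl group. As drawn, from left to right, this step is an alpha',beta elimination of a free ammonium ylide over five centres, the ylide carbon taking the beta hydrogen, giving an alkene and a tertiary amine.

The product side holds two neutral molecules. One is trimethylamine, `C[N:1](C)[CH3:7]`, in which C7 is a methyl carbon with the former H6 as its third hydrogen. The other is the alkene `[CH2:9]=[CH:6]CC#N`. New on the product side is the H6-C7 bond. Gone are the H6-C6 bond and the C9-N1 bond. C6-C9 rises to a double bond.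

Reaction energies are differences between the separate, relaxed molecules of the two sides; one set of geometries, optimised at B3LYP-D3(BJ)/def2-SVP, serves both levels; the energies are electronic, in the gas phase. At B3LYP/def2-SVP this step's reaction energy is -45.7 kcal/mol; at B3LYP-D3(BJ)/def2-SVP it is -38.3 kcal/mol: the reaction energy shifts by +7.4 kcal/mol. In this class, with 34 steps counted, the same change of level shifts the reaction energy by +7.7 kcal/mol in the median, by +6.8 kcal/mol to +7.9 kcal/mol in eight of ten; this step, one of those counted, lies inside that span. As to a further step of the class, the reaction energy at B3LYP-D3(BJ)/def2-SVP is estimated as the one at B3LYP/def2-SVP plus 7.7 kcal/mol, allowing 0.9 kcal/mol, that span's farthest reach from its median; such a margin covers the move from one level to the other and says nothing of the error left at the second. For this step the rule yields -45.7 kcal/mol plus 7.7 kcal/mol, that is -38.0 kcal/mol; at B3LYP-D3(BJ)/def2-SVP the calculation gives -38.3 kcal/mol; the difference, 0.3 kcal/mol, is inside the margin.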